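In `C[C:2]1(C)[CH2:8][N:7](C2CCC2)[C:3]1=O>>C[C:2](C)=[CH2:8].O=[C:3]=[N:7]C1CCC1`, two bonds have to break, C2-C3 and C8-N7. Both belong to the four-membered ring of the reactant, which runs through C2, C8, N7 and C3. C2 carries two methyl groups, C3 carries the carbonyl oxygen, and N7 carries the cyclobutyl group. C2-C8 rises to a double bond, and N7-C3 rises to a double bond. As drawn, from left to right, this step is a [2+2] cycloreversion of a beta-lactam to an alkene and an isocyanate.

One saddle point stands between the two ends of this path. How high is it? And what does "the barrier" mean when that one saddle point can be quoted as several numbers, each of them correct?

The answer needs a convention before it needs a number. Unless something else is named, barriers are counted from the reactant at its lowest located minimum and given in electronic energy, in the gas phase, at ωB97M-V/def2-TZVP//B3LYP-D3(BJ)/def2-SVP. For the step under study, the calculation finds a barrier of 60.7 kcal/mol in electronic energy above the reactant at its lowest located minimum at ωB97M-V/def2-TZVP//B3LYP-D3(BJ)/def2-SVP in the gas phase.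

What happens to that number when the molecules are allowed to vibrate? Zero-point energy is the vibrational energy that every molecule retains even in its lowest vibrational state. With that term included, the saddle point stands at a barrier of 57.6 kcal/mol in electronic energy with zero-point energy above the reactant at its lowest located minimum at ωB97M-V/def2-TZVP//B3LYP-D3(BJ)/def2-SVP in the gas phase. Seen as a shift of its own, going from electronic energy to electronic energy with zero-point energy at B3LYP-D3(BJ)/def2-SVP in the gas phase lowers the barrier, counted from the reactant at its lowest located minimum, by 3.1 kcal/mol.

Which number belongs to enthalpy? The step has a barrier of 58.0 kcal/mol in enthalpy above the reactant at its lowest located minimum at ωB97M-V/def2-TZVP//B3LYP-D3(BJ)/def2-SVP in the gas phase.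

And free energy? Here the treatment of the low modes and the standard state both have to be named. The harmonic treatment yields a barrier of 57.1 kcal/mol in free energy (harmonic, 1 atm) above the reactant at its lowest located minimum at ωB97M-V/def2-TZVP//B3LYP-D3(BJ)/def2-SVP in the gas phase. Changing the standard state gives a barrier of 57.1 kcal/mol in free energy (harmonic, 1 M) above the reactant at its lowest located minimum at ωB97M-V/def2-TZVP//B3LYP-D3(BJ)/def2-SVP in the gas phase. Taking the low modes after Grimme brings a barrier of 57.4 kcal/mol in free energy (low modes after Grimme, 1 atm) above the reactant at its lowest located minimum at ωB97M-V/def2-TZVP//B3LYP-D3(BJ)/def2-SVP in the gas phase. With that treatment and the other standard state, the saddle point has a barrier of 57.4 kcal/mol in free energy (low modes after Grimme, 1 M) above the reactant at its lowest located minimum at ωB97M-V/def2-TZVP//B3LYP-D3(BJ)/def2-SVP in the gas phase. As a shift, going from electronic energy to free energy (low modes after Grimme, 1 M) at B3LYP-D3(BJ)/def2-SVP in the gas phase lowers the barrier, counted from the reactant at its lowest located minimum, by 3.3 kcal/mol.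

From where does the count start? The reactant `CC1(C)CN(C2CCC2)C1=O` is one molecule, and there are no two partners to separate. Every number so far starts from its lowest minimum. The path has a starting point of its own, the minimum at its reactant end. Counted from that point, the step has a barrier of 60.1 kcal/mol in electronic energy above the minimum at the reactant end of the path at ωB97M-V/def2-TZVP//B3LYP-D3(BJ)/def2-SVP in the gas phase.

Where does the step lead? It ends at the alkene `C=C(C)C` and the isocyanate `O=C=NC1CCC1`. The geometry level yields a reaction energy of 10.6 kcal/mol in electronic energy between the minima at the two ends of the path at B3LYP-D3(BJ)/def2-SVP in the gas phase. The step has a reaction energy of 12.3 kcal/mol in electronic energy between the minima at the two ends of the path at ωB97M-V/def2-TZVP//B3LYP-D3(BJ)/def2-SVP in the gas phase.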